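Start with what you can read off the drawing: `N#C[C:6]1=[CH:2][CH:4]=[CH:9]CC1.CC(=O)[C:8]#[CH:1]>>CC(=O)[C:8]1=[CH:1][C@@:6]2(C#N)CC[C@@H:9]1[CH:4]=[CH:2]2`. C6 carries the cyano group, and C9 carries only hydrogen. C6 and C9 are linked through C2 and C4, and also through two methylene groups. On the other molecule, C8 carries the acetyl group and C1 carries only hydrogen. What has to change? C6-C1 forms and C9-C8 forms. C2-C4 rises to a double bond, while C6-C2 and C4-C9 each drop to a single bond and C8-C1 drops from a triple to a double bond. At the transition state the reacting atoms form a ring of six atoms.

As drawn, from left to right, this step is a Diels-Alder reaction with an alkyne as the dienophile. Turning an acyl group about its bond to the alkyne carbon can give more than one saddle point, and only one of them is given here, so its barrier is not shown to be the lowest; in a check of twelve reactions of ester and ketone alkynes (b3lyp-d3bj with def2-svp, three starts each, one group turned) two or three were found, the next about as high as the lowest on ten.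

What should you expect from the structures alone? The forecaster reasoned that the ketone would drain electron density from the alkyne and lower its empty pi orbital. The forecaster thought that the cyano group on C6 would withdraw density from the diene and slow the step. The forecaster assumed that a ring diene held in its reactive planar shape would pay no conformational penalty. The forecaster mistakenly judged that this ring diene would be slightly stiffer than a diene in a smaller ring, when the larger ring is in fact conformationally more flexible. The forecaster concluded that the barrier would be a balance of the activated alkyne against the deactivated diene. For the reaction energy, the forecaster reasoned that turning two pi bonds into two sigma bonds should be strongly favourable. The forecaster expected the bridged bicycle to give some of that back. The forecaster thought that the cyano and acetyl groups would lose some conjugation and that the acetyl group would regain some with the new double bond.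

Now fix the convention: unless something else is named, barriers are counted from the separated molecules and given in electronic energy, in the gas phase, at ωB97M-V/def2-TZVP//B3LYP-D3(BJ)/def2-SVP. How high is the climb, then? The calculation gives a 17.7 kcal/mol barrier above the separated molecules, in electronic energy at ωB97M-V/def2-TZVP//B3LYP-D3(BJ)/def2-SVP in the gas phase. The blind forecast of 22.0 kcal/mol for the barrier in electronic energy above the separated molecules at ωB97M-V/def2-TZVP//B3LYP-D3(BJ)/def2-SVP in the gas phase was 4.3 kcal/mol too high.

From where do you count? Start at the complex of the two partners and you get a 23.7 kcal/mol barrier above the complex of the two partners, in electronic energy at ωB97M-V/def2-TZVP//B3LYP-D3(BJ)/def2-SVP in the gas phase. Now step back to the level of the geometries. Counted from the complex of the two partners the barrier in electronic energy at B3LYP-D3(BJ)/def2-SVP in the gas phase is 8.3 kcal/mol higher than counted from the separated molecules. The depth of the complex is no sharp number here: in a double-zeta basis close partners borrow each other's basis functions, and that lowers both the complex and the transition state by a few kcal/mol against the separated molecules.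

What happens if you keep the structures and change the method? Level after level on the same structures (the saddle point and the minima on both sides, from B3LYP-D3(BJ)/def2-SVP), the barrier in electronic energy above the separated molecules in the gas phase reads 11.9 kcal/mol at B3LYP-D3(BJ)/def2-SVP, 11.2 kcal/mol at B3LYP-D3(BJ)/6-31G(d), 18.8 kcal/mol at ωB97X-D/6-311+G(d,p), 20.0 kcal/mol at ωB97X-D/def2-TZVP and 17.7 kcal/mol at ωB97M-V/def2-TZVP. Take the changes one at a time, starting from the geometry's own level. Here is the first: in electronic energy in the gas phase, the change from B3LYP-D3(BJ)/def2-SVP to B3LYP-D3(BJ)/6-31G(d)//B3LYP-D3(BJ)/def2-SVP moves the barrier, counted from the separated molecules, by 0.7 kcal/mol: the two values count as about the same. Next, in electronic energy in the gas phase, the change from B3LYP-D3(BJ)/def2-SVP to ωB97X-D/6-311+G(d,p)//B3LYP-D3(BJ)/def2-SVP raises the barrier, counted from the separated molecules, by 6.9 kcal/mol. Then, in electronic energy in the gas phase, the change from B3LYP-D3(BJ)/def2-SVP to ωB97X-D/def2-TZVP//B3LYP-D3(BJ)/def2-SVP raises the barrier, counted from the separated molecules, by 8.1 kcal/mol.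

Last comes the medium: at B3LYP-D3(BJ)/def2-SVP, in electronic energy, the SMD (solvation model based on density) continuum model of toluene in place of the gas phase raises the barrier, counted from the separated molecules, by 2.1 kcal/mol. A second solvent brings its own shift: at B3LYP-D3(BJ)/def2-SVP, in electronic energy, the SMD (solvation model based on density) continuum model of acetonitrile in place of the gas phase raises the barrier, counted from the separated molecules, by 2.5 kcal/mol. Now change the continuum model: at B3LYP-D3(BJ)/def2-SVP, in electronic energy, a conductor-like polarizable continuum model of acetonitrile in place of the gas phase raises the barrier, counted from the separated molecules, by 1.9 kcal/mol.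

Where does the step lead? The step has a -53.7 kcal/mol reaction energy between the separate, relaxed molecules of the two sides, in electronic energy at ωB97M-V/def2-TZVP//B3LYP-D3(BJ)/def2-SVP in the gas phase. The blind forecast of -38.0 kcal/mol for the reaction energy in electronic energy between the separate, relaxed molecules of the two sides at ωB97M-V/def2-TZVP//B3LYP-D3(BJ)/def2-SVP in the gas phase was 15.7 kcal/mol too high. The path has a -47.7 kcal/mol reaction energy between the minima at the two ends of the path, in electronic energy at ωB97M-V/def2-TZVP//B3LYP-D3(BJ)/def2-SVP in the gas phase. The geometry's own level shows a -44.0 kcal/mol reaction energy between the minima at the two ends of the path, in electronic energy at B3LYP-D3(BJ)/def2-SVP in the gas phase.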